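Seeing `C[c:1]1[n:8][cH:10][cH:9][n:3][n:2]1.CC(=O)O[CH:4]=[CH2:7]>>CC(=O)O[C@@H:4]1[C@:1]2(C)[N:8]=[CH:10][C@@H:9]([N:3]=[N:2]2)[CH2:7]1`, the forecaster thought the ring should take up electrons and the alkene should supply them. The step drawn here, read from left to right, is a Diels-Alder reaction of an azine with an alkene. Partner A is `C[c:1]1[n:8][cH:10][cH:9][n:3][n:2]1`, which bears C1, N2, N3, N8, C9 and C10, and partner B is `[CH2:7]=[CH:4]OC(C)=O`, which bears C4 and C7. Partner A is a six-membered ring with three nitrogen atoms. C1 carries the methyl group and stands between N2 and N8, while C9 stands next to N3 and carries a hydrogen. Partner B has its double bond between C4, which bears the acetate oxygen, and C7, a terminal methylene carbon. The drawn product has C1 and C9 as bridgeheads, joined by three two-atom bridges: N2 and N3, N8 and C10, C4 and C7. The bonds C1-C4 and C9-C7 form, and no bond breaks.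

The forecaster reasoned that the ester oxygen would donate into the double bond. C7 should then be the nucleophilic end, and C4 should be the more positive one. The filled orbital of partner B was thought to dominate the frontier interaction. The forecaster concluded that C9-C7 should therefore be the shorter contact at the transition state. C1-C4 should trail on two counts: C4 would have less electron density to give, and the methyl group on C1 would push the approaching carbon away. The forecaster expected a clear difference between the two lengths. For the height of the step, the forecaster judged partner B a moderate donor, since the acyl group would drain some of the oxygen lone pair. The ring would also have to give up its special stabilisation. The forecaster counted the barrier from the complex of the two partners and set a figure on it from these two costs. The forecaster concluded that the transition state would lie centrally on the path, with one bond well on its way and the other only starting.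

For everything that follows, the level is ωB97M-V/def2-TZVP//B3LYP-D3(BJ)/def2-SVP in the gas phase and the energies are given in electronic energy, unless something else is named; a barrier is counted from the complex of the two partners. The frontier orbitals of the two partners come first. Partner A has the HOMO of partner A at -6.4 eV at B3LYP-D3(BJ)/def2-SVP and the LUMO of partner A at -2.1 eV at B3LYP-D3(BJ)/def2-SVP. Partner B has the HOMO of partner B at -7.0 eV at B3LYP-D3(BJ)/def2-SVP and the LUMO of partner B at -0.5 eV at B3LYP-D3(BJ)/def2-SVP. The gap from the HOMO of partner B to the LUMO of partner A at B3LYP-D3(BJ)/def2-SVP, 4.9 eV, is smaller than the gap from the HOMO of partner A to the LUMO of partner B at B3LYP-D3(BJ)/def2-SVP, 5.9 eV.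

The geometry of the saddle point comes next. The optimised structure has a C1-C4 distance of 2.20 Å at the transition state. The forecast of 2.62 Å for C1-C4 came out 0.42 Å too long. The other new contact stands at a C9-C7 distance of 2.00 Å. The forecast of 2.15 Å for C9-C7 came out 0.15 Å too long, which counts as a hit. The path ends in the product `CC(=O)O[C@H:4]1[CH2:7][C@H:9]2[CH:10]=[N:8][C@:1]1(C)[N:2]=[N:3]2`, with both new bonds in place: a C1-C4 distance of 1.57 Å at the product end of the path and a C9-C7 distance of 1.56 Å.

How far has each bond travelled at the saddle point? The charges are IAO charges and the bond orders are of Wiberg's kind, in the IAO basis, at B3LYP-D3(BJ)/def2-SVP. The two new bonds carry a bond order of 0.36 for C1-C4 at the transition state and a bond order of 0.49 for C9-C7. The ring of partner A shows a bond order of 1.64 for N2-N3, a bond order of 1.64 for N8-C10 and a bond order of 1.21 for C1-N2. Its remaining changing bonds show a bond order of 1.21 for C1-N8, a bond order of 1.19 for N3-C9 and a bond order of 1.18 for C10-C9. The alkene bond of partner B has a bond order of 1.40 for C4-C7. Partner B has given up 0.10 e of charge at the transition state, and partner A has taken up 0.10 e of charge at the transition state. C1-C4 stands at 39% of its change in bond order at the transition state, and C9-C7 stands at 51% of its change in bond order. On average the two forming bonds stand at 45% of their change in bond order. On the place of the saddle point along the path, the blind forecast that the transition state would be central holds: the transition state is central. Along the path the bonds change in one stage.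

The energies remain. A division of the height into the cost of reshaping each partner and the attraction between them reads as follows in the molecules themselves: the 25.0 kcal/mol of electronic energy to distort partner A, the 15.6 kcal/mol of electronic energy to distort partner B and the electronic interaction energy of -21.6 kcal/mol between them add up to the barrier of 19.0 kcal/mol in electronic energy above the separated molecules at B3LYP-D3(BJ)/def2-SVP in the gas phase. The balance of the whole step is a reaction energy of -9.4 kcal/mol in electronic energy between the minima at the two ends of the path at ωB97M-V/def2-TZVP//B3LYP-D3(BJ)/def2-SVP in the gas phase. For the climb itself, the calculation arrives at a barrier of 28.0 kcal/mol in electronic energy above the complex of the two partners at ωB97M-V/def2-TZVP//B3LYP-D3(BJ)/def2-SVP in the gas phase. The blind forecast of 26.0 kcal/mol for the barrier in electronic energy above the complex of the two partners at ωB97M-V/def2-TZVP//B3LYP-D3(BJ)/def2-SVP in the gas phase came out 2.0 kcal/mol too low, which counts as a hit.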